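`FC(F)C[C:6]#[CH:8].Cl[B:9](Cl)[Cl:7]>>FC(F)C/[C:6](=[CH:8]/[B:9](Cl)Cl)[Cl:7]`

`c1ccc(CC[C:6]#[CH:8])cc1.Cl[B:9](Cl)[Cl:7]>>Cl[B:9](Cl)/[CH:8]=[C:6](/CCc1ccccc1)[Cl:7]`

The two reactions drawn here belong to one class: read from left to right, each is a haloboration of an alkyne, boron and the halogen adding to one side over four centres.

A single group separates the two structures: the methylene carbon bound to C6 carries a difluoromethyl group in the difluoromethyl member and a benzyl group in the benzyl member. That group stands on neither reacting carbon; it sits further off, attached to the methylene carbon next to C6. Each alkyne is terminal: C8 bears the hydrogen, C6 bears the chain, and the triple bond joins them. The partner in both members is boron trichloride, with B9 bound to three chlorine atoms, among them Cl7. The bond changes as drawn are the same in both members. C8-B9 forms, C6-Cl7 forms, and B9-Cl7 breaks, and the bond between C8 and C6 goes from triple to double. The other two chlorine atoms stay on B9. Each product is an alkenyl dichloroborane: C8 keeps its hydrogen and bears the dichloroboryl group, C6 bears Cl7 and the unchanged chain, and B9 and Cl7 are drawn on the same side of the double bond.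

Gaps of 1.0 kcal/mol or less are left uncalled; one set of geometries, from B3LYP-D3(BJ)/def2-SVP, serves both kinds of energy, and the harmonic frequencies come from there too; all barriers here come from one level, B3LYP-D3(BJ)/def2-SVP, in the gas phase; the zero of both barriers is the separated molecules; zero-point-corrected means that the zero-point energy of the harmonic vibrations is added to the electronic energy.

In electronic energy the calculation gives 9.8 kcal/mol for the difluoromethyl member and 3.7 kcal/mol for the benzyl member; the gap is 6.1 kcal/mol, and the lower barrier is the benzyl member's.

In the zero-point-corrected energy the barrier is 10.2 kcal/mol for the difluoromethyl member and 4.1 kcal/mol for the benzyl member: the benzyl member has the lower barrier, by 6.1 kcal/mol.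

The change from electronic energy to the zero-point-corrected energy moves the difluoromethyl member's barrier by +0.4 kcal/mol and the benzyl member's by +0.4 kcal/mol: taken as the benzyl member's barrier less the difluoromethyl member's, the gap is -6.1 kcal/mol before the change and after, the same to the tenth.

With 35 pairs of 39 reactions of this class counted, a barrier's move has a median size of 0.5 kcal/mol, a gap's move one of 0.1 kcal/mol, and eight of ten gaps move by no more than 0.4 kcal/mol; counted over the 30 pairs whose gap is called in electronic energy: the same order in the zero-point-corrected energy in 29, the other order in none, too close to call in 1; this pair is among those counted.

For a further pair of this class, what the gap is in electronic energy serves as the estimate in the zero-point-corrected energy, and eight of ten stay within 0.4 kcal/mol of that; the barriers themselves move at least twice as far: 0.5 kcal/mol in the median against 0.1 kcal/mol; these numbers leave aside how near the harmonic treatment comes to the truth.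

This pair's gap moves by 0.0 kcal/mol, within the allowance of 0.4 kcal/mol; the pair's order holds: the benzyl member has the lower barrier in electronic energy and in the zero-point-corrected energy.

How often such an estimate holds was counted on some computed cases of the class; for further cases it may hold less often.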